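Which atoms of this sulfur compound take part when it splits, and what does each fragment look like?

Start from the groups around the reacting atoms, as drawn: `CC(C)(C)[S@@:8](=[O:3])[S:1][CH2:5]c1ccccc1>>CC(C)(C)[S:8][OH:3].c1ccc([CH:5]=[S:1])cc1`.

As drawn, from left to right, this step is a syn elimination of a thiosulfinate over five centres, giving a thiocarbonyl compound and a sulfenic acid.

The reactant, `CC(C)(C)[S@@:8](=[O:3])[S:1][CH2:5]c1ccccc1`, is a chain of two sulfur atoms with a different group at each end. S8 bears a tert-butyl group and a double bond to O3, and it is drawn as a stereocentre with a defined configuration. S1 is bonded to S8 on one side and to C5 on the other. C5 is a benzylic carbon: it carries a phenyl ring and two hydrogens, and one of those hydrogens is named H5.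

On the right stand two molecules. One is the sulfenic acid `CC(C)(C)[S:8][OH:3]`, with the tert-butyl group on S8 and a hydroxyl group at the far end. The other is the thiocarbonyl compound `[S:1]=[CH:5]c1ccccc1`, in which C5 bears the phenyl ring and one hydrogen.

Now take the bonds one by one. The new bond is H5-O3, and H5 passes to O3 from C5. H5-C5 breaks. S1-S8 breaks, and the two molecules stand apart. C5-S1 rises to a double bond. S8-O3 drops to a single bond.

The energies are electronic, in the gas phase; reaction energies are differences between the separate, relaxed molecules of the two sides; both levels are run on one set of geometries, from B3LYP-D3(BJ)/def2-SVP. This step's reaction energy reads 13.6 kcal/mol at B3LYP-D3(BJ)/def2-SVP and 18.1 kcal/mol at ωB97M-V/def2-TZVP, a shift of +4.5 kcal/mol. Within the class, over 96 counted steps, shifts run from +2.8 kcal/mol to +6.2 kcal/mol in eight cases of ten, with a median of +4.5 kcal/mol; among those counted, this step lies inside that span. For a further step of this class, add 4.5 kcal/mol to the value at B3LYP-D3(BJ)/def2-SVP, and the result estimates that step's reaction energy at ωB97M-V/def2-TZVP, with a margin of 1.7 kcal/mol, as far as that span reaches from the median; such a margin covers the move from one level to the other and says nothing of the error left at the second. On this step 13.6 kcal/mol plus 4.5 kcal/mol gives 18.1 kcal/mol, which is the value computed at ωB97M-V/def2-TZVP to the tenth; without the median shift the two values lie 4.5 kcal/mol apart.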